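The question is which bonds change in the step `c1cc([C:6]2=[CH:1][CH2:7][CH:9]=[CH:2][CH2:3]2)ccn1>>c1cc(-[c:6]2[cH:3][cH:2][cH:9][cH:7][cH:1]2)ccn1.[H][H]` and how high its barrier is.

A pyridine ring sits on C6, joined through the ring carbon opposite its nitrogen, and C6 is an alkene carbon with its double bond to C1. Next to C6 stands C3, a methylene carbon that carries H3. C7, the other methylene carbon, carries H7 and lies between the alkene carbons C1 and C9. The second double bond joins C9 to C2, and C2 is bonded to C3. As drawn, from left to right, this step is a loss of dihydrogen from a cyclohexa-1,4-diene to an arene.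

The reactant `[CH:9]1=[CH:2][CH2:3][C:6](c2ccncc2)=[CH:1][CH2:7]1` holds a six-membered carbocycle whose atoms run C6, C1, C7, C9, C2, C3. The methylene carbons C3 and C7 are separated by two ring atoms on either path around it. Each of them has a second hydrogen that stays in place. C1, C2 and C9 each bear one hydrogen, C6 bears none, and the pyridine nitrogen bears none either. The pyridine ring is the only substituent on the carbocycle, and every species is neutral as drawn.

Two bonds break: C3-H3 and C7-H7. One bond forms: H3-H7, which leaves as dihydrogen, `[H][H]`. In the ring, C3-C2, C3-C6, C9-C7 and C7-C1, all drawn single in the reactant, gain double-bond character. C1-C6 and C2-C9, drawn double, lose double-bond character. The product `[cH:9]1[cH:2][cH:3][c:6](-c2ccncc2)[cH:1][cH:7]1` has a new benzene ring, in which C3 and C7 now bear one hydrogen each.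

Barriers from the reactant at its lowest located minimum, in electronic energy, in the gas phase, on geometries optimised at B3LYP-D3(BJ)/def2-SVP. Between B3LYP/def2-SVP and B3LYP-D3(BJ)/def2-SVP this step's barrier moves by -2.3 kcal/mol: from 48.5 kcal/mol to 46.2 kcal/mol. Eight of ten of the 73 steps of its class computed alike show a move between -2.5 kcal/mol and -1.8 kcal/mol, with a median of -2.3 kcal/mol: this step lies inside that span. Add the class's median to a barrier at B3LYP/def2-SVP: in eight of ten or more of these steps the sum lay within 0.5 kcal/mol of the barrier at B3LYP-D3(BJ)/def2-SVP; on a next step of the class allow for as much. For this step too the sum came within the allowance: 46.2 kcal/mol, 0.0 kcal/mol from its barrier at B3LYP-D3(BJ)/def2-SVP; with nothing added the two barriers lie 2.3 kcal/mol apart; this step is itself among the 73 steps counted.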